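How far does the barrier of this step differ from one level of theory to another?

Let us begin with the two molecules, before any energy comes in, and with the step as drawn: `CO[C:1]1=[CH:4][CH:3]=[CH:2]CC1.CC(=O)[C:8]#[CH:5]>>CO[C@@:1]12CC[C@@H:2]([CH:3]=[CH:4]1)[C:8](C(C)=O)=[CH:5]2`. The left-hand molecule is a six-membered ring. In that ring, C1 carries the methoxy group and is also bonded to a ring methylene. C2 carries a hydrogen and is bonded to the other ring methylene. In the second molecule, C8 carries the acetyl group, and C5, at the other end of the triple bond, carries a hydrogen. So the methoxy group and the acetyl group each stand directly on a reacting atom.

Now compare the two sides of the drawing. Two bonds form, C1-C5 and C2-C8. C4-C3 rises to a double bond. C1-C4 drops to a single bond. C3-C2 drops to a single bond. The triple bond of the second molecule becomes a double bond. At the saddle point the reacting atoms form a ring of six atoms.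

The step drawn here, read from left to right, is a Diels-Alder reaction with an alkyne as the dienophile.

Turning an acyl group about its bond to the alkyne carbon can give more than one saddle point, and only one of them is given here, so its barrier is not shown to be the lowest; in a check of twelve reactions of ester and ketone alkynes (b3lyp-d3bj with def2-svp, three starts each, one group turned) two or three were found, the next about as high as the lowest on ten.

The saddle point and the minima on both sides were optimised at B3LYP-D3(BJ)/def2-SVP, and each of the other levels is a single point on those geometries. How high is the barrier at the level of the geometries? What does each of the other levels give for this one saddle point, and for the reaction energy?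

One convention comes ahead of the numbers: what follows is electronic energy at B3LYP-D3(BJ)/def2-SVP in the gas phase, with each barrier counted from the separated molecules, wherever nothing else is named. For the saddle point, the calculation arrives at a barrier of 11.2 kcal/mol at B3LYP-D3(BJ)/def2-SVP in the gas phase, in electronic energy, above the separated molecules. The step as a whole has a reaction energy of -50.9 kcal/mol at B3LYP-D3(BJ)/def2-SVP in the gas phase, in electronic energy, between the separate, relaxed molecules of the two sides.

Take next the level that keeps the functional of the geometries and changes the basis set. Here the saddle point carries a barrier of 10.3 kcal/mol at B3LYP-D3(BJ)/6-31G(d)//B3LYP-D3(BJ)/def2-SVP in the gas phase, in electronic energy, above the separated molecules. For the whole step there is a reaction energy of -51.7 kcal/mol at B3LYP-D3(BJ)/6-31G(d)//B3LYP-D3(BJ)/def2-SVP in the gas phase, in electronic energy, between the separate, relaxed molecules of the two sides. Going from B3LYP-D3(BJ)/def2-SVP to B3LYP-D3(BJ)/6-31G(d)//B3LYP-D3(BJ)/def2-SVP, in electronic energy in the gas phase, moves the barrier, counted from the separated molecules, by 0.9 kcal/mol: the two values count as about the same.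

The next level keeps that basis set and changes the functional. The saddle point now has a barrier of 14.3 kcal/mol at M06-2X/6-31G(d)//B3LYP-D3(BJ)/def2-SVP in the gas phase, in electronic energy, above the separated molecules. Across the whole step stands a reaction energy of -53.9 kcal/mol at M06-2X/6-31G(d)//B3LYP-D3(BJ)/def2-SVP in the gas phase, in electronic energy, between the separate, relaxed molecules of the two sides. Going from B3LYP-D3(BJ)/def2-SVP to M06-2X/6-31G(d)//B3LYP-D3(BJ)/def2-SVP, in electronic energy in the gas phase, raises the barrier, counted from the separated molecules, by 3.1 kcal/mol.

The last level changes both the functional and the basis set. Its single point on the saddle point yields a barrier of 11.8 kcal/mol at PBE0-D3(BJ)/def2-TZVP//B3LYP-D3(BJ)/def2-SVP in the gas phase, in electronic energy, above the separated molecules. The two ends of the step are separated by a reaction energy of -54.9 kcal/mol at PBE0-D3(BJ)/def2-TZVP//B3LYP-D3(BJ)/def2-SVP in the gas phase, in electronic energy, between the separate, relaxed molecules of the two sides. Going from B3LYP-D3(BJ)/def2-SVP to PBE0-D3(BJ)/def2-TZVP//B3LYP-D3(BJ)/def2-SVP, in electronic energy in the gas phase, moves the barrier, counted from the separated molecules, by 0.6 kcal/mol: the two values count as about the same.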